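`C[C:6]([CH3:7])=[CH:4][C-:1](C)[N+:9]#[C:3]c1cccc(C#N)c1>>C[C:6](=[CH2:7])/[CH:4]=[C:1](C)\[N:9]=[CH:3]\c1cccc(C#N)c1`

`CC(C)[C:3]#[N+:9][C-:1](C)[CH:4]=[C:6](C)[CH3:7]>>CC(C)/[CH:3]=[N:9]/[C:1](C)=[CH:4]\[C:6](C)=[CH2:7]`

Taken from left to right as drawn, each of the two reactions is a [1,6] shift of hydrogen from a methyl group, cis to the dipole on the far carbon of the vinyl group, to the nitrile carbon of a C-vinyl nitrile ylide, giving a 2-azatriene.

The single change between the two reactions is the group on C3: the 3-cyanophenyl member carries a 3-cyanophenyl ring there, the isopropyl member an isopropyl group. On the left-hand side of both stands a nitrile ylide. C3 is joined by a triple bond to N9, which bears the formal positive charge. N9 is bonded to C1, which bears the formal negative charge and a methyl group. From C1 the chain runs to C4 and on to C6, and C6 holds a methyl group and the methyl carbon C7 with its hydrogen H7. The right-hand side of both is an azatriene with no formal charges. The C3-H7 bond is new on this side, and the C7-H7 bond is gone. C7-C6 rises to a double bond, and so does C4-C1, while C6-C4 drops to a single bond. The triple bond on C3 has become a carbon-nitrogen double bond. The changed group sits directly on C3, an atom whose bonds change, at the opposite end of the chain from C7; on the right-hand side C3 bears it beside the former H7. In the 3-cyanophenyl member a ring carbon is the attached atom, and the cyano group stands meta to that carbon, off the reacting atoms. In the isopropyl member the central carbon of the group is the attached atom.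

The four numbers rest on the structures optimised in the gas phase; for both members the reaction energy is taken between the reactant and the product, each at its lowest located minimum, right-hand side less left-hand side; lower means further towards the negative; at 1.0 kcal/mol or less apart, two reaction energies are too close to call; what is compared throughout is the electronic reaction energy at B3LYP-D3(BJ)/def2-SVP. In the gas phase, -25.2 kcal/mol is computed as the reaction energy of the 3-cyanophenyl member, -22.6 kcal/mol as that of the isopropyl member: the 3-cyanophenyl member is lower in reaction energy by 2.6 kcal/mol. For the reaction energy in a conductor-like polarizable continuum model of acetonitrile the calculation returns -24.6 kcal/mol for the 3-cyanophenyl member and -22.5 kcal/mol for the isopropyl member: the 3-cyanophenyl member is lower in reaction energy by 2.1 kcal/mol. The isopropyl member's reaction energy less the 3-cyanophenyl member's equals the energy of an exchange on paper, in which the isopropyl member's reaction runs forwards and the 3-cyanophenyl member's backwards. The shifts from the gas phase to the conductor-like model of acetonitrile are +0.6 kcal/mol (the 3-cyanophenyl member) and +0.1 kcal/mol (the isopropyl member); with its sign, the difference is +2.6 kcal/mol before and +2.1 kcal/mol after the change, 0.5 kcal/mol apart. From 113 reactions of this class 123 pairs were formed and counted: a reaction energy shifts by 0.3 kcal/mol in the median, a difference by 0.3 kcal/mol (sizes only); eight in ten differences change by 0.7 kcal/mol at most; for the 88 pairs that can be ranked in the gas phase, the ranking in the conductor-like model of acetonitrile is the same in 78, reversed in none and too close to call in 10; this pair was itself counted for the class. Looking ahead to the next pair of this class, carry the difference in the gas phase over unchanged; eight times out of ten the difference in the conductor-like model of acetonitrile lies within 0.7 kcal/mol of that; in 78 of the 88 ranked pairs the lower member stays the same; here the difference is no steadier than a single reaction energy, whose median shift is 0.3 kcal/mol against 0.3 kcal/mol; what is measured is the change of medium, not the error of the continuum model. This pair's own difference changes by 0.5 kcal/mol between the two settings, within the rule's 0.7 kcal/mol; and the 3-cyanophenyl member keeps the lower reaction energy from the gas phase to the conductor-like model of acetonitrile.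

How often such an estimate holds was counted on some computed cases of the class; for further cases it may hold less often.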